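When nitrous oxide adds to phenyl acrylate, how high is the barrier, and how far does the figure differ from one setting of the calculation to another?

Start with the ring of five reacting atoms at the saddle point, which you can trace in the reaction as drawn: `[N-:9]=[N+:7]=[O:2].O=C(Oc1ccccc1)[CH:3]=[CH2:4]>>O=C(Oc1ccccc1)[C@@H:3]1[O:2][N:7]=[N:9][CH2:4]1`. Going round that ring, you meet O2, C3, C4, N9 and N7.

Now take the partners one at a time. The first, `[N-:9]=[N+:7]=[O:2]`, is a chain of three atoms with N7 in the middle, O2 at one end and N9 at the other; as drawn, N9 bears a negative formal charge and N7 a positive one. The second, `O=C(Oc1ccccc1)[CH:3]=[CH2:4]`, is a phenyl ester with a vinyl group on its carbonyl carbon: C3 is the alkene carbon attached to the carbonyl group, and C4 is the methylene end.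

Let the two ends of the chain meet the two ends of the alkene. O2 goes to C3, the carbon bearing the ester group, and N9 goes to C4, so two bonds form: O2-C3 and N9-C4. O2-N7 drops to a single bond, and C3-C4 drops to a single bond. N9-N7 is drawn as a double bond on both sides of the arrow. N7 gains no new neighbour: it is bonded to O2 and N9 in both drawings.

The product, `O=C(Oc1ccccc1)[C@@H:3]1[O:2][N:7]=[N:9][CH2:4]1`, is a five-membered ring with the sequence C3, O2, N7, N9, C4, and the drawn formal charges are gone. C4 is now a ring methylene bonded to C3 and N9. C3 carries the ester group, a hydrogen, O2 and C4, and it is drawn as a stereocentre of one configuration. The phenyl ring and the ester linkage stand unchanged on both sides. In the transition state between these structures, the ester carbonyl group is s-cis to the reacting C3-C4 double bond.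

The question now is how high that saddle point stands.

No structure was relaxed in a solvent: each number there rests on single points at the gas-phase geometries and is set against the gas phase; energies are electronic, at B3LYP-D3(BJ)/def2-SVP, the barrier counted from the complex of the two partners; 0.5 kcal/mol or less counts as about the same.

For this step the calculation finds a barrier of 28.4 kcal/mol in the gas phase.

In the conductor-like model acetonitrile lowers the barrier by 0.2 kcal/mol and toluene lowers it by 0.1 kcal/mol: both count as about the same as in the gas phase.

In SMD acetonitrile lowers the barrier by 1.3 kcal/mol and toluene lowers it by 0.8 kcal/mol.

Between the conductor-like model and SMD the barrier differs most for acetonitrile: by 1.1 kcal/mol, SMD's being the lower.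

The charges are IAO charges.

The labelled atoms are O2, N7 and N9 of the three-atom chain and C3 and C4 of the vinyl group, and at them O2-C3 and N9-C4 form while O2-N7 and C3-C4 drop to single bonds.

Signs aside, the labelled atoms bear 0.29 e less charge at the transition state than at the reactant end of the path.

In every 100 steps computed alike whose labelled atoms bear over 0.10 e less charge, signs aside, at the transition state, acetonitrile in the conductor-like model lowers the barrier in 31, raises it in 34 and leaves it about the same in 35: this step belongs to the 35 with about the same barrier; in SMD acetonitrile lowers this step's barrier.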